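Let us take this one slowly, and start with what you can read off the drawing. The reactant is `Cl/[CH:5]=[CH:9]/COC/[CH:1]=[CH:8]/[CH:3]=[CH2:2]`, a single chain. At one end you have a run of four carbons, C1, C8, C3 and C2, drawn with double bonds C8-C1 and C2-C3 and a single bond C3-C8 between them. C2 is a terminal methylene end. At the other end of the chain stands the double bond C5-C9, and C5 carries a chlorine atom. What links the two ends? A methylene group on C1, an ether oxygen, and a methylene group on C9. So both reacting parts belong to one molecule.

Now look at the product, `Cl[C@H:5]1[CH2:2][CH:3]=[CH:8][C@@H:1]2COC[C@@H:9]21`. The bond C2-C5 forms and the bond C1-C9 forms. With these two new bonds a six-membered carbon ring closes, and the tether with its oxygen becomes a five-membered ring that shares one edge with it. Within the old four-carbon unit, C3-C8 rises to a double bond. C2-C3 drops to a single bond, C8-C1 drops to a single bond, and C5-C9 drops to a single bond as well. The chlorine stays where it was, on C5, now a ring carbon next to C2. The transition state has the cis shape.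

What is open, then? Where along the path does the transition state lie? How far has each of the two new bonds come there? How high is the climb? Does the path pass through anything on its way?

Two conventions before we walk. On the language of bonding, bond orders are Wiberg bond orders in the IAO basis and charges are IAO charges. On the energies, barriers are counted from the minimum at the reactant end of the path; unless something else is named they are given in electronic energy, in the gas phase, at B3LYP-D3(BJ)/def2-SVP.

Start with the outline of the path: the path has a single stage. Where is the top? In the calculation the transition state lies at 44% of the stretch of the path in which the bonds change, and judged by how far the bond changes have come, the transition state is early. The climb to that top comes out as a barrier of 21.0 kcal/mol in electronic energy above the minimum at the reactant end of the path at B3LYP-D3(BJ)/def2-SVP in the gas phase. Recomputed on the same geometry, you get a barrier of 25.5 kcal/mol in electronic energy above the minimum at the reactant end of the path at ωB97M-V/def2-TZVP//B3LYP-D3(BJ)/def2-SVP in the gas phase.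

What about the two new bonds at the top? Here C2-C5 and C1-C9 are about equally far along at the transition state.

Now step just past the top and keep your eye on two gaps, the one between C2 and C5 and the one between C1 and C9. There, 51% into the stretch of the path in which the bonds change, the electronic energy at B3LYP-D3(BJ)/def2-SVP in the gas phase stands at 20.3 kcal/mol above the minimum at the reactant end of the path; C2-C5 is 2.17 Å long (bond order 0.47), C1-C9 is 2.20 Å long (0.43). When does each bond reach its midpoint? The computed path says that C2-C5 is half changed at 53% of the stretch of the path in which the bonds change, and that C1-C9 is half changed at 54% of that stretch.

What is left to look at? The product end, where the six-membered ring of the drawing is to be found. Watch the same two distances again, and see where the energy now stands relative to the start. 97% into the stretch of the path in which the bonds change, the electronic energy at B3LYP-D3(BJ)/def2-SVP in the gas phase stands at 22.9 kcal/mol below the minimum at the reactant end of the path; C2-C5 is 1.65 Å long (bond order 0.95), C1-C9 is 1.74 Å long (0.90).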